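I start with what is drawn in `CC(C)(C)/[CH:6]=[CH:3]/[CH2:8][O:4][CH:5]=[CH2:1]`. C6 carries a tert-butyl group and is double-bonded to C3. C3 is joined to the methylene C8, and C8 hangs on the ether oxygen O4. On the other side of O4 sits a vinyl group, C5 and the terminal C1. The product is `CC(C)(C)[C@H:6]([CH2:1][CH:5]=[O:4])[CH:3]=[CH2:8]`. I commit to the bond changes. C1-C6 forms. O4-C8 breaks. C5-O4 rises to a double bond and C8-C3 rises to a double bond. C1-C5 drops to a single bond, and C3-C6 drops to a single bond. The reacting atoms make a ring of six at the transition state, and its shape is a boat.

What would one say without numbers? The forecaster reasoned that trading an alkene double bond for a carbonyl double bond should release energy. It reasoned that the new terminal alkene would cost something against the internal one. It thought that the tert-butyl group on the newly tertiary C6 would trim the release further. For the climb, the forecaster reasoned that O4-C8 should be partly given up while C1-C6 is still incomplete. It expected the vinyl ether to lose its conjugation. It expected the boat to add eclipsing across the ring and to sit above a chair.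

Now I need a convention: the level is ωB97M-V/def2-TZVP//B3LYP-D3(BJ)/def2-SVP in the gas phase and the energies are given in electronic energy, unless something else is named; a barrier is counted from the reactant at its lowest located minimum. For the saddle point I get a barrier of 37.5 kcal/mol in electronic energy above the reactant at its lowest located minimum at ωB97M-V/def2-TZVP//B3LYP-D3(BJ)/def2-SVP in the gas phase. On that height, the blind forecast of 32.0 kcal/mol for the barrier in electronic energy above the reactant at its lowest located minimum at ωB97M-V/def2-TZVP//B3LYP-D3(BJ)/def2-SVP in the gas phase came out 5.5 kcal/mol too low. Next, the balance of the two sides. The blind forecast of -16.0 kcal/mol for the reaction energy in electronic energy between the separate, relaxed molecules of the two sides at ωB97M-V/def2-TZVP//B3LYP-D3(BJ)/def2-SVP in the gas phase came out 1.4 kcal/mol too low, which counts as a hit.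

One saddle point, several ways to quote it. I go kind by kind. Zero-point energy comes next: going from electronic energy to electronic energy with zero-point energy at B3LYP-D3(BJ)/def2-SVP in the gas phase lowers the barrier, counted from the reactant at its lowest located minimum, by 1.8 kcal/mol. The enthalpy of activation is the thermal heat content of the saddle point minus that of the reactant. In that kind, going from electronic energy to enthalpy at B3LYP-D3(BJ)/def2-SVP in the gas phase lowers the barrier, counted from the reactant at its lowest located minimum, by 2.1 kcal/mol. Then the harmonic free energy: going from electronic energy to free energy (harmonic, 1 atm) at B3LYP-D3(BJ)/def2-SVP in the gas phase moves the barrier, counted from the reactant at its lowest located minimum, by 0.7 kcal/mol, which counts as about the same. With the low modes treated after Grimme and the molar standard state, I arrive at a barrier of 36.4 kcal/mol in free energy (low modes after Grimme, 1 M) above the reactant at its lowest located minimum at ωB97M-V/def2-TZVP//B3LYP-D3(BJ)/def2-SVP in the gas phase. Now the starting point of the count. Counting from the end of the path itself, I find a barrier of 37.5 kcal/mol in electronic energy above the minimum at the reactant end of the path at ωB97M-V/def2-TZVP//B3LYP-D3(BJ)/def2-SVP in the gas phase.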